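The structure to examine is `c12ccncc2ccc(C(=O)[N:1]2[CH2:4][CH2:3][C:6]([CH2:8][CH2:7]2)([CH2:5]C)[C@@H:2](C(=O)N2[C@@H](C[C@H]3[C@@H]2C3)C#N)N)n1`. Begin at the methyl end of the ethyl group, whose C5 joins C6. This quaternary carbon also holds C2, which carries an amino group and a carbonyl, and that carbonyl leads to the nitrogen of a pyrrolidine ring fused to a cyclopropane and bearing a nitrile. The remaining bonds from C6 enter the ring C3-C4-N1-C7-C8-C6. Its nitrogen N1 stands opposite C6 and bears a carbonyl group joined to a naphthyridine. That ring alone is the moving part, and every other group rides on it. The step is a piperidine ring leaving its chair. C5 on C6 is axial and C2 on C6 is equatorial in the starting chair. OrbMol v2 (a neural network potential) produced energies and structures.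

The forecaster took an unsubstituted carbocycle of the same ring size as the reference, with its familiar cost for leaving the chair and its twist-boat some way above the chair. The nearly planar acylated N1, its lone pair delocalised into the carbonyl, gave the ring a flattened corner with less torsional strain to build up around C4-N1-C7, and the forecaster took that to lower the crest a little. Contacts between the carbonyl group and the ring hydrogens on C4 and C7 resisted some of the twisting, however, and kept that saving modest. The axial ethyl C5 met the axial hydrogens on C4 and C7 in the chair, and the forecaster judged that the twist-boat relieved part of this and stabilised the end point. The equatorial C2 sat crowded against C3 and C8, and its changing gauche contacts seemed likely to offset part of that relief, although its side chain could rotate to adapt. Any hydrogen bonding from its amine was taken to persist, as that group lay outside the ring. The forecaster therefore settled on a barrier a little below the carbocyclic reference and a twist-boat somewhat above the chair.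

Now turn to the calculation and follow the ring along its path. From the chair the ring goes over to a twist-boat. At the top the ring's puckering amplitude comes to 0.52 Å; it is 0.56 Å in the chair and 0.73 Å in the twist-boat. The angle sum at N1 goes from about 355° in the chair to 360° at the top and to about 360° in the twist-boat. Gas-phase electronic energy is meant, measured from the first minimum. The ring crosses a barrier of 10.6 kcal/mol on this step. The path was followed from a single starting conformer. The step ends 3.8 kcal/mol above its start. The twist-boat then faces a return barrier of 6.8 kcal/mol. The potential imitates ωB97M-V/def2-TZVPD. Finally, set the forecast beside these results. For the barrier the guess came to 9.5 kcal/mol, 1.1 kcal/mol too low. On end minus start the forecaster offered 4.0 kcal/mol, which is 0.2 kcal/mol too high. A chair with an axial group need not be the lower of the ring's two chairs. The other chair lies beyond this step and was left out.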